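Question: what barriers does the calculation give for the two orientations in which `CC(C)/C=[S+]/[O-]` can add across the triple bond of `C#Cc1ccccc1F`, and what sets the two transition states apart?

Both paths start from the same two molecules, `CC(C)/[CH:2]=[S+:3]/[O-:4]` and `Fc1ccccc1[C:1]#[CH:9]`, and they differ only in how the ends are paired. The first molecule is a chain of three atoms, C2, S3 and O4, with the isopropyl group on C2. The second has a triple bond between C1, which carries the fluorophenyl ring, and the terminal carbon C9. The two ends of the chain, C2 and O4, must each find one end of the triple bond, and there are two ways to do this.

On the substituted carbon at carbon path, C2 bonds to C1 and O4 bonds to C9: `CC(C)/[CH:2]=[S+:3]/[O-:4].Fc1ccccc1[C:1]#[CH:9]>>CC(C)[C@H:2]1[S:3][O:4][CH:9]=[C:1]1c1ccccc1F`. The product, `CC(C)[C@H:2]1[S:3][O:4][CH:9]=[C:1]1c1ccccc1F`, has the carbon with the isopropyl group joined directly to the carbon with the fluorophenyl ring. On the substituted carbon at oxygen path the pairing is crossed, with C2 bonding to C9 and O4 to C1: `CC(C)/[CH:2]=[S+:3]/[O-:4].Fc1ccccc1[C:1]#[CH:9]>>CC(C)[C@H:2]1[S:3][O:4][C:1](c2ccccc2F)=[CH:9]1`. Its product, `CC(C)[C@@H:2]1[CH:9]=[C:1](c2ccccc2F)[O:4][S:3]1`, has the fluorophenyl ring on the carbon joined to oxygen. Each product is a ring of five atoms: C2, S3, O4, C1 and C9. On both paths two bonds form, C1-C9 drops from a triple to a double bond and C2-S3 drops to a single bond. Two questions are open. How high is the barrier on each path? And what do the two transition states look like?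

Take the substituted carbon at carbon path. On each path the reacting atoms form a ring of five atoms at the transition state. The distances to look at are those between the atoms about to bond. The optimised structure has 2.39 Å for C2-C1 and 1.94 Å for O4-C9 at the transition state of the substituted carbon at carbon path. How far these bonds have come is measured by bond order. The bond orders are of Wiberg's kind, in the IAO basis, at B3LYP-D3(BJ)/def2-SVP. On average the two forming bonds stand at 31% of their change in bond order at the transition state of the substituted carbon at carbon path.

Now the crossed pairing, with C2 going to C9 and O4 going to C1. Here the computed structure has 2.05 Å for C2-C9 and 2.56 Å for O4-C1 at the transition state of the substituted carbon at oxygen path, and on average the two forming bonds stand at 29% of their change in bond order.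

With both saddle points in hand, how high do they stand? Unless something else is named, an energy here is an electronic energy at ωB97M-V/def2-TZVP on geometries from B3LYP-D3(BJ)/def2-SVP in the gas phase, and a barrier is counted from the separated molecules. The barrier in electronic energy above the separated molecules at ωB97M-V/def2-TZVP//B3LYP-D3(BJ)/def2-SVP in the gas phase on the substituted carbon at oxygen path, 20.6 kcal/mol, and that on the substituted carbon at carbon path, 20.7 kcal/mol, are about the same. Put as a gap, the barrier in electronic energy above the separated molecules at ωB97M-V/def2-TZVP//B3LYP-D3(BJ)/def2-SVP in the gas phase of the substituted carbon at carbon path and that of the substituted carbon at oxygen path lie 0.1 kcal/mol apart, which counts as about the same. On the choice between the two orientations, the substituted carbon at oxygen path and the substituted carbon at carbon path lie too close to name a winner. Each path ends in its own product, and the calculation compares these as well: the reaction energy in electronic energy between the separate, relaxed molecules of the two sides at ωB97M-V/def2-TZVP//B3LYP-D3(BJ)/def2-SVP in the gas phase on the substituted carbon at oxygen path, -54.6 kcal/mol, is lower than that on the substituted carbon at carbon path, -53.5 kcal/mol.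

What differs at the transition states? How much of the bond making is done at each? The mean share of their change in bond order that the two forming bonds have made at the transition state of the substituted carbon at oxygen path, 29%, and that at the transition state of the substituted carbon at carbon path, 31%, are about the same. How evenly do the two new bonds move on each path? The synchronicity at the transition state of the substituted carbon at oxygen path, 0.55, is smaller than that at the transition state of the substituted carbon at carbon path, 0.86. On the crossed path, which of the two new bonds has come further? At the transition state of the substituted carbon at oxygen path, O4-C1 is less advanced than C2-C9. And where along the path do the transition states stand? The transition state is early in both paths. One further comparison of the two barriers remains: the barrier in electronic energy above the separated molecules at B3LYP-D3(BJ)/def2-SVP in the gas phase on the substituted carbon at oxygen path, 9.4 kcal/mol, and that on the substituted carbon at carbon path, 8.9 kcal/mol, are about the same.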